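I start from the drawing: `C[N:5]=[N+:2]=[N-:6].CC(=O)[C:8]#[CH:9]>>CC(=O)[c:8]1[n:5](C)[n:2][n:6][cH:9]1`. A methyl group sits on N5. An acetyl group sits on C8, and its neighbour C9 carries a hydrogen. N2 stands in the middle of the azide chain with a formal plus charge, and N6 stands at its end with a formal minus charge. C8 and C9 are joined by a triple bond. Two bonds form, N5-C8 and N6-C9. The product as drawn has a five-membered ring, with the methyl group and the acetyl group on neighbouring ring atoms. The step drawn here, read from left to right, is a 1,3-dipolar cycloaddition of an azide to an alkyne.

So what is the barrier of this one saddle point? Is it one number at all? How far does it move when I change the level of theory on the same geometries? What does a continuum medium do to it? I write these questions down and take them in that order.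

I fix my convention now. Energies are given in electronic energy at ωB97M-V/def2-TZVP//B3LYP-D3(BJ)/def2-SVP in the gas phase and a barrier is counted from the separated molecules, unless something else is named. On that footing I write down a barrier that comes to 15.7 kcal/mol in electronic energy above the separated molecules at ωB97M-V/def2-TZVP//B3LYP-D3(BJ)/def2-SVP in the gas phase. I keep that as my reference value.

Next I keep the structures and swap the method. On the geometries optimised at B3LYP-D3(BJ)/def2-SVP, the saddle point's and those of the minima on both sides, the barrier in electronic energy above the separated molecules in the gas phase comes to 10.0 kcal/mol at B3LYP-D3(BJ)/def2-SVP, 15.2 kcal/mol at M06-2X/6-311+G(d,p), 9.4 kcal/mol at PBE0-D3(BJ)/def2-SVP, 13.9 kcal/mol at ωB97X-D/def2-SVP and 15.7 kcal/mol at ωB97M-V/def2-TZVP. Now I set each method against the level that made the geometries. Set against B3LYP-D3(BJ)/def2-SVP, M06-2X/6-311+G(d,p)//B3LYP-D3(BJ)/def2-SVP raises the barrier, counted from the separated molecules, by 5.2 kcal/mol; both barriers are in electronic energy in the gas phase. I go on to the next one. Set against B3LYP-D3(BJ)/def2-SVP, PBE0-D3(BJ)/def2-SVP//B3LYP-D3(BJ)/def2-SVP moves the barrier, counted from the separated molecules, by 0.6 kcal/mol: the two values count as about the same; both barriers are in electronic energy in the gas phase. One more to check. Set against B3LYP-D3(BJ)/def2-SVP, ωB97X-D/def2-SVP//B3LYP-D3(BJ)/def2-SVP raises the barrier, counted from the separated molecules, by 3.9 kcal/mol; both barriers are in electronic energy in the gas phase.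

Last come the media, each under two continuum models. I begin with the first medium. The barrier, counted from the separated molecules, rises by 2.7 kcal/mol on the way from the gas phase into a conductor-like polarizable continuum model of acetonitrile, at B3LYP-D3(BJ)/def2-SVP, in electronic energy. I switch to its second model. The barrier, counted from the separated molecules, rises by 1.8 kcal/mol on the way from the gas phase into the SMD (solvation model based on density) continuum model of acetonitrile, at B3LYP-D3(BJ)/def2-SVP, in electronic energy. Now I do the same for the second medium. The barrier, counted from the separated molecules, rises by 1.5 kcal/mol on the way from the gas phase into a conductor-like polarizable continuum model of toluene, at B3LYP-D3(BJ)/def2-SVP, in electronic energy. Its second model remains. The barrier, counted from the separated molecules, moves by 0.4 kcal/mol on the way from the gas phase into the SMD (solvation model based on density) continuum model of toluene, at B3LYP-D3(BJ)/def2-SVP, in electronic energy: the two values count as about the same.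

Where does the step lead? I look at the far end of the path, the ring of the product. I note a reaction energy that comes to -74.1 kcal/mol in electronic energy between the minima at the two ends of the path at B3LYP-D3(BJ)/def2-SVP in the gas phase. The step has a reaction energy that comes to -75.3 kcal/mol in electronic energy between the minima at the two ends of the path at ωB97M-V/def2-TZVP//B3LYP-D3(BJ)/def2-SVP in the gas phase.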